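`C[C:5]([CH3:9])=[CH:4][N-:6][N+:8]#[C:3]c1ccccc1Cl`

Let us write up what has to be made and broken: H9-C3 forms and H9-C9 breaks, in `C[C:5]([CH3:9])=[CH:4][N-:6][N+:8]#[C:3]c1ccccc1Cl>>C[C:5](=[CH2:9])/[CH:4]=[N:6]\[N:8]=[CH:3]\c1ccccc1Cl`. As drawn, from left to right, this step is a [1,6] shift of hydrogen from a methyl group, cis to the dipole on the far carbon of the vinyl group, to the nitrile carbon of an N-vinyl nitrile imine, giving an azine. This shift is one of two rival steps of this nitrile imine, and this calculation does not show it to beat the other, ring closure to a 4H-pyrazole.

We read the left side atom by atom. C5 holds three carbons: C4, C9 and a second methyl carbon with no label, which stays as it is on both sides. C9 is the methyl carbon that carries H9. C5 is double-bonded to C4, C4 is joined to N6, N6 to N8, and N8 is triple-bonded to C3. The formal charges as drawn are minus on N6 and plus on N8. C3 bears the benzene ring, with the chlorine on the ring carbon next to the one attached to C3.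

Now the right side. C3 carries the former H9 and is double-bonded to N8, N6 is double-bonded to C4, C4 is joined to C5, and C5 is double-bonded to C9, a methylene end. No formal charges remain in the drawing. The drawing also changes the skeleton: C9-C5 rises to a double bond, C4-N6 rises to a double bond, and C5-C4 drops to a single bond. N8-C3 goes from triple to double as drawn.

As we walk the path, we note that the bond orders are of Wiberg's kind, in the IAO basis. From here on, unless the sentence names something else, read every energy as electronic energy at B3LYP-D3(BJ)/def2-SVP in the gas phase and every barrier as measured from the minimum at the reactant end of the path.

We keep our eyes on H9, with C9 on one side and C3 on the other. 1% of the way along the stretch of the path in which the bonds change, the electronic energy at B3LYP-D3(BJ)/def2-SVP in the gas phase lies 11.8 kcal/mol above the minimum at the reactant end of the path; H9-C3 measures 1.99 Å (bond order 0.05), H9-C9 measures 1.11 Å (0.89).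

Where does the transition state lie? The transition state lies at 53% of the stretch of the path in which the bonds change. How high does it stand? The calculation gives a 22.6 kcal/mol barrier above the minimum at the reactant end of the path, in electronic energy at B3LYP-D3(BJ)/def2-SVP in the gas phase. Beside it stands a 23.6 kcal/mol barrier above the minimum at the reactant end of the path, in electronic energy at ωB97M-V/def2-TZVP//B3LYP-D3(BJ)/def2-SVP in the gas phase. How far have the forming and breaking bonds come there? At the transition state the two forming and breaking bonds stand, on average, at 46% of their change in bond order; under 40% counts as early and over 60% as late, so it is central; the per cent of the stretch measures something else, the place on the way. Along the path the bonds change in one stage.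

Back to H9, now with C3 and C9 in view. 95% of the way along the stretch of the path in which the bonds change, the electronic energy at B3LYP-D3(BJ)/def2-SVP in the gas phase lies 7.0 kcal/mol above the minimum at the reactant end of the path; H9-C3 measures 1.10 Å (bond order 0.86), H9-C9 measures 1.95 Å (0.05). At 95% of that stretch the path is not yet at its end: the energy there lies 28.6 kcal/mol above the minimum at the product end of the path. The calculation puts the step at a reaction energy of -21.6 kcal/mol between the minima at the two ends of the path, in electronic energy at B3LYP-D3(BJ)/def2-SVP in the gas phase.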